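Each partner carries one allyl group on a reacting atom: `C=CC[N+:9](=[CH2:8])[O-:6].C=CC[CH:2]=[CH2:5]>>C=CC[N:9]1[CH2:8][CH2:5][C@H:2](CC=C)[O:6]1`. In the nitrone `C=CC[N+:9](=[CH2:8])[O-:6]`, N9 holds that group, a double bond to the methylene carbon C8, a single bond to O6 and a formal positive charge, while O6 bears the formal negative charge. C8 has two hydrogens and no carbon group of its own. O6 is bound to N9 alone. The other partner, `C=CC[CH:2]=[CH2:5]`, has two terminal double bonds joined through one methylene carbon, and the reaction uses one of them. Within that double bond C5 is a methylene end, and C2 carries one hydrogen and the allyl chain, whose own double bond has no label.

In the product `C=CC[C@H:2]1[CH2:5][CH2:8][N:9](CC=C)[O:6]1`, C8 is joined to C5 and O6 is joined to C2. So the oxygen end of the nitrone lands on the substituted alkene carbon, and its methylene end meets the methylene end of the alkene. Two bonds form, C8-C5 and O6-C2, in the same step. C8-N9 drops to a single bond, and C5-C2 drops to a single bond. The formal charges on N9 and O6 are gone in the product, where N9 is a neutral ring nitrogen that still holds its allyl group. The new ring runs N9, C8, C5, C2, O6 and has five members, with the nitrogen-oxygen bond inside it. C2 now carries O6, C5, one hydrogen and the allyl chain, and it is a stereocentre as drawn.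

Energies are electronic, at B3LYP-D3(BJ)/def2-SVP; the barrier is counted from the complex of the two partners; each number in a solvent rests on single points at the gas-phase geometries and is set against the gas phase; 0.5 kcal/mol or less counts as about the same. At the saddle point the reacting atoms C8, N9, O6, C2 and C5 form a ring of five atoms, and its shape is endo. For the closing of C8-C5 and O6-C2 the calculation finds a barrier of 12.9 kcal/mol in the gas phase. The double bonds of the two allyl groups stand outside that ring. In the conductor-like model acetonitrile raises the barrier by 0.9 kcal/mol and toluene raises it by 0.5 kcal/mol: the second counts as about the same as in the gas phase. In SMD acetonitrile raises the barrier by 0.2 kcal/mol and toluene raises it by 0.1 kcal/mol: both count as about the same as in the gas phase. The two continuum models part most for acetonitrile: SMD gives a barrier 0.7 kcal/mol lower than the conductor-like model. Charges are IAO charges. The labelled atoms are C8, N9 and O6 of the nitrone and C2 and C5 of the alkene, where C8-C5 and O6-C2 form and C8-N9 and C5-C2 drop to single bonds. At the transition state the labelled atoms bear 0.29 e less charge, signs aside, than at the reactant end of the path. In every 100 steps computed alike whose labelled atoms bear over 0.10 e less charge, signs aside, at the transition state, acetonitrile in the conductor-like model lowers the barrier in 31, raises it in 33 and leaves it about the same in 36: this step belongs to the 33 with the higher barrier; in SMD acetonitrile leaves this step's barrier about the same.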